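`O=c1o[cH:9][cH:7][cH:2][c:6]1F.[CH:4]#[CH:1]>>O=C1O[C@H:9]2[CH:7]=[CH:2][C@:6]1(F)[CH:4]=[CH:1]2`

`O=c1o[cH:9][cH:7][cH:2][c:6]1F.COB(OC)[C:4]#[CH:1]>>COB(OC)[C:4]1=[CH:1][C@@H:9]2OC(=O)[C@@:6]1(F)[CH:2]=[CH:7]2`

Each of the two reactions drawn here, read from left to right, is a Diels-Alder reaction of a 2-pyrone with an alkyne.

The pyrone is the same in both reactions: a six-membered lactone ring made of one ring oxygen, a carbonyl carbon and four further carbons. Going round from the ring oxygen, the ring runs C9, C7, C2, C6 and then the carbonyl carbon. C6 carries the fluorine, and each of the other three carries a hydrogen. The diene is the stretch from C6 through C2 and C7 to C9, and its two ends are the carbons that react. The alkyne brings C4 and C1, joined by a triple bond. In both the hydrogen member and the dimethoxyboryl member, two bonds form, C6-C4 and C9-C1, and no bond breaks as drawn. C2-C7 rises to a double bond, C6-C2 and C7-C9 each drop to a single bond, and C4-C1 drops to a double bond.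

The one change is the group on C4. In the hydrogen member, the alkyne is acetylene and C4 carries a hydrogen. In the dimethoxyboryl member, C4 carries a boron with two methoxy groups. That group stands directly on a reacting carbon, one that gains a new bond to the fluorine-bearing C6. C1 carries a hydrogen in both members.

Each product is a bridged bicyclic lactone. C6 and C9 are its bridgeheads, linked by three bridges of two atoms each: C2 and C7, C4 and C1, and the carbonyl carbon with the ring oxygen.

The kind of energy and the medium stay the same throughout: electronic energy, in the gas phase; a gap is called only where it is larger than 1.0 kcal/mol; both levels are asked on one set of geometries, optimised at B3LYP-D3(BJ)/def2-SVP; both members' barriers are counted from the separated molecules.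

At M06-2X/def2-TZVP, the hydrogen member has a barrier of 21.1 kcal/mol and the dimethoxyboryl member one of 18.6 kcal/mol, a gap of 2.5 kcal/mol with the dimethoxyboryl member as the lower.

At ωB97M-V/def2-TZVP the barrier is 21.3 kcal/mol for the hydrogen member and 18.2 kcal/mol for the dimethoxyboryl member: the two lie 3.1 kcal/mol apart, and the dimethoxyboryl member has the lower barrier.

The change from M06-2X/def2-TZVP to ωB97M-V/def2-TZVP moves the hydrogen member's barrier by +0.2 kcal/mol and the dimethoxyboryl member's by -0.4 kcal/mol; the gap, the dimethoxyboryl member's barrier less the hydrogen member's, goes from -2.5 kcal/mol to -3.1 kcal/mol: a move of 0.6 kcal/mol.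

Across 533 counted pairs of 315 reactions in this class, the sizes of the moves have these medians: 0.5 kcal/mol for a barrier, 0.3 kcal/mol for a gap; for eight of ten gaps the move is 0.6 kcal/mol or less; the order that is called at M06-2X/def2-TZVP, in 319 pairs, stands at ωB97M-V/def2-TZVP in 273, is turned round in none and is too close to call in 46; the count holds this pair too.

Where a further pair of the class comes in, the gap at M06-2X/def2-TZVP carries over to ωB97M-V/def2-TZVP as it is, within 0.6 kcal/mol in eight cases of ten; against a gap's 0.3 kcal/mol, a barrier's own median move is 0.5 kcal/mol: more, but not twice as much; how true either level is lies outside these numbers.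

This pair's gap moves by 0.6 kcal/mol, within the 0.6 kcal/mol that eight of ten keep; and the order stands: the lower barrier is the dimethoxyboryl member's at M06-2X/def2-TZVP and at ωB97M-V/def2-TZVP.

How often such an estimate holds was counted on some computed cases of the class; for further cases it may hold less often.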